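Take the step as drawn, from left to right: `O=[C:1]1[O:11][C@@H:3]2[CH:7]=[CH:5][C@@:2]1(C(F)(F)F)[CH:8]=[C:10]2c1ccco1>>O=[C:1]=[O:11].FC(F)(F)[c:2]1[cH:5][cH:7][cH:3][c:10](-c2ccco2)[cH:8]1`. As drawn, from left to right, this step is a retro-Diels-Alder loss of carbon dioxide from the bicyclic adduct of a 2-pyrone and an alkyne.

What sits at the reacting atoms? C2 is a quaternary carbon: it carries the trifluoromethyl group and is bonded to the carbonyl carbon C1. C3 carries one hydrogen and is bonded to the ring oxygen O11. Next door to C3, at C10, you find a furan ring, attached through the furan carbon beside its oxygen. C1 and O11 make up the ester bridge that spans C2 and C3.

What does the left side hold? One molecule, a bicyclic lactone whose six-membered carbon ring has two double bonds. And the right side? Two molecules: carbon dioxide, and a benzene ring with the trifluoromethyl group and the furan ring meta to each other. The carbon dioxide is made of C1, O11 and the carbonyl oxygen.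

Which bonds are gone? Two break, C2-C1 and C3-O11. Which are new? No new connection between two atoms appears on the right. C1-O11 rises to a double bond. C2-C5, C2-C8, C7-C3 and C3-C10, drawn single on the left, gain double-bond character in the benzene ring. C5-C7 and C8-C10, drawn double on the left, become bonds of that same ring. The stereocentres drawn at C2 and C3 are gone on the right.

The level is B3LYP-D3(BJ)/def2-SVP in the gas phase, for geometries and harmonic frequencies too; each reaction energy is the difference between the separate, relaxed molecules of the two sides: what the product side has, less what the reactant side has; in this class one molecule becomes two. For this step the calculation gives a reaction energy of -49.0 kcal/mol in electronic energy and of -50.7 kcal/mol with zero-point energy: its correction is -1.7 kcal/mol. The correction is a change in zero-point energy, the energy that every vibration keeps even at absolute zero: where one molecule splits, some of its vibrations turn into translation and rotation of the two parts, which takes from the product side's zero-point energy. Leaving the class aside and counting all 8,144 computed steps in which one molecule becomes two, none larger than 24 non-hydrogen atoms, the corrections centre on a median of -3.8 kcal/mol, with four in five between -5.0 kcal/mol and -2.4 kcal/mol; for a step whose class is not counted, that gives: electronic reaction energy less 3.8 kcal/mol, margin 1.4 kcal/mol. Among 367 counted steps of this class the median correction is -2.1 kcal/mol; -2.4 kcal/mol to -1.6 kcal/mol holds four in five; this step lies inside that range. The finer rule puts the reaction energy with zero-point energy of a further step of the class at its electronic reaction energy less 2.1 kcal/mol, margin 0.5 kcal/mol (how far that range reaches from its median); the margins told here describe the correction's spread, not the reaction energy's accuracy. On this step the coarser rule gives -52.8 kcal/mol against -50.7 kcal/mol computed: 2.1 kcal/mol apart, outside the coarser rule's margin of 1.4 kcal/mol. With the class's median instead, -49.0 kcal/mol less 2.1 kcal/mol makes -51.1 kcal/mol, 0.4 kcal/mol away from the computed -50.7 kcal/mol, inside the class's margin of 0.5 kcal/mol; of the two the class's rule lands nearer.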